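`C/[N:2]=[C:7](N)\[C:3](N)=[N:1]/C`

Question: what does replacing the amino group on C7 by a methyl group do to the ring closure of this diazadiene, and what differs at the two transition states?

As drawn, the amino member `C/[N:2]=[C:7](N)\[C:3](N)=[N:1]/C` is a chain of four reacting atoms, N1, C3, C7 and N2. Each nitrogen end carries a methyl group, and C3 carries an amino group. In the methyl member `C/[N:2]=[C:7](C)\[C:3](N)=[N:1]/C` everything is the same except the group on C7. The varied position is thus a reacting atom itself, bonded directly to N2, one of the two atoms that must join. In both members N1-N2 forms, which gives the four-membered rings `Cn1c(N)c(N)n1C` and `Cc1c(N)n(C)n1C`.

The forecaster reasoned that an amino group on an imine carbon pushes its lone pair toward the imine nitrogen. In the amino member both nitrogen ends would then carry extra electron density, and the forecaster expected them to repel each other on approach. The forecaster also argued that the conjugation of the amino group on C7 would be weakened in the ring, whereas the methyl group would give up nothing of the kind. It judged the two groups alike in size and expected the methyl member to close more easily, with a moderate gap between the two barriers.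

On the convention for the energies, what follows is electronic energy at ωB97M-V/def2-TZVP on geometries from B3LYP-D3(BJ)/def2-SVP in the gas phase wherever nothing else is named, with each barrier counted from the minimum at the reactant end of the path. On the order of the two members, the blind forecast that the methyl member would have the lower barrier holds: the barrier in electronic energy above the minimum at the reactant end of the path at ωB97M-V/def2-TZVP//B3LYP-D3(BJ)/def2-SVP in the gas phase for the methyl member, 82.1 kcal/mol, is lower than that for the amino member, 86.2 kcal/mol. Set one against the other, the barrier in electronic energy above the minimum at the reactant end of the path at ωB97M-V/def2-TZVP//B3LYP-D3(BJ)/def2-SVP in the gas phase of the amino member lies 4.1 kcal/mol above that of the methyl member. For the size of that difference, the blind forecast of 3.0 kcal/mol for the gap by which the methyl member would lie below the other, both barriers taken in electronic energy above the minimum at the reactant end of the path at ωB97M-V/def2-TZVP//B3LYP-D3(BJ)/def2-SVP in the gas phase, came out 1.1 kcal/mol too small, which counts as a hit.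

Now the transition states, where the reacting atoms form a ring of four atoms. According to the calculation, the transition state is central in both members. The bond to ask about is the new one between the nitrogen ends: N1-N2 at the transition state of the methyl member, 2.11 Å, is longer than that bond at the transition state of the amino member, 2.04 Å. Next come the charges on its two atoms, and here charges are IAO charges and bond orders are Wiberg bond orders in the IAO basis, at B3LYP-D3(BJ)/def2-SVP. N2 is the neighbour of the varied carbon, and in the optimised structures the charge on N2 at the transition state of the amino member, -0.27 e, is more negative than that at the transition state of the methyl member, -0.23 e. At the other end, next to the unchanged C3, the charge on N1 at the transition state of the methyl member, -0.30 e, is more negative than that at the transition state of the amino member, -0.27 e. As for where the step ends, the reaction energy in electronic energy between the minima at the two ends of the path at ωB97M-V/def2-TZVP//B3LYP-D3(BJ)/def2-SVP in the gas phase for the methyl member, 39.8 kcal/mol, is lower than that for the amino member, 48.2 kcal/mol.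

Which N1-N2 distance at the transition state goes with which barrier?

In this pair the lower barrier in electronic energy above the minimum at the reactant end of the path at ωB97M-V/def2-TZVP//B3LYP-D3(BJ)/def2-SVP in the gas phase goes with the longer N1-N2 distance at the transition state.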